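`C[CH:1](C)[CH:9]=O.CC(C)(N)[NH2:5]`

H5-C1, N5-C9, N5-H5 and C1-C9 are the bonds that change in this reaction: `C[CH:1](C)[CH:9]=O.CC(C)(N)[NH2:5]>>CC(C)(N)[NH:5][CH:9]=O.C[CH2:1]C`. A class here gathers steps in which the same bonds change; in this step a carbon-hydrogen bond forms, a carbon-nitrogen bond forms, a carbon-carbon bond breaks and a hydrogen-nitrogen bond breaks; its fellow members are steps that start from two molecules, from a public data set, recomputed here. In the steps of one class the same bonds change and the same ones share an atom; the members have at most 10 non-hydrogen atoms.

H5-C1 and N5-C9 are the two bonds to make; N5-H5 and C1-C9 are the two to break. One partner is isobutyraldehyde. Its aldehyde carbon C9 carries a double bond to oxygen, one hydrogen and a single bond to C1. C1 is the branching carbon of that molecule, and it bears two methyl groups and one hydrogen beside C9. The other partner is a geminal diamine: propane with two amino groups on its central carbon, which also bears two methyl groups. N5 is the nitrogen of one of these amino groups, and H5 is one of the two hydrogens on N5. Neither reactant contains a ring, and all four species are drawn neutral. At the saddle point the reacting atoms C1, C9, N5 and H5 form a ring of four atoms. One product is a formamide: N5 now bears C9, and C9 bears the oxygen, its hydrogen and N5. The other product is propane, in which C1 now bears the former H5 as its second hydrogen.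

On geometries from B3LYP-D3(BJ)/def2-SVP throughout: electronic energies in the gas phase, with barriers from the separated molecules. 57.8 kcal/mol at B3LYP-D3(BJ)/def2-SVP, 65.8 kcal/mol at ωB97M-V/def2-TZVP: this step's barrier moves by +8.0 kcal/mol between the two. The class's own record, 90 steps computed alike: a median move of +7.3 kcal/mol, eight of ten from +3.6 kcal/mol to +8.7 kcal/mol: this step lies inside that span. Add the class's median to a barrier at B3LYP-D3(BJ)/def2-SVP: in eight of ten or more of these steps the sum lay within 3.7 kcal/mol of the barrier at ωB97M-V/def2-TZVP; on a next step of the class allow for as much. If nothing is added, this step's barrier at B3LYP-D3(BJ)/def2-SVP is 8.0 kcal/mol off the one at ωB97M-V/def2-TZVP; adding the median gives 65.1 kcal/mol and leaves 0.7 kcal/mol: within the allowance. This step is one of the 90 steps counted.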